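Which of the four paths by which the diene `ClC1=CC=CC1` adds to the dienophile `C=C(Br)C=O` has the lowest barrier, and can one path be named at all?

Start with the structures. The diene, labelled `Cl[C:3]1=[CH:4][CH:8]=[CH:1]C1`, is a five-membered ring: C3-C4 and C8-C1 are its two double bonds, C4-C8 joins them, and a methylene group links C1 to C3. C3 carries chlorine. In the dienophile, labelled `O=C[C:7](Br)=[CH2:9]`, C7 carries bromine and the formyl group, and C9 is the methylene end of the double bond C7-C9.

The fork lies in how the ends are paired. On the ortho paths C3-C7 and C1-C9 form, as in `Cl[C:3]1=[CH:4][CH:8]=[CH:1]C1.O=C[C:7](Br)=[CH2:9]>>O=C[C@:7]1(Br)[C@@:3]2(Cl)C[C@H:1]([CH:8]=[CH:4]2)[CH2:9]1`. On the meta paths C3-C9 and C1-C7 form, as in `Cl[C:3]1=[CH:4][CH:8]=[CH:1]C1.O=C[C:7](Br)=[CH2:9]>>O=C[C@@:7]1(Br)[C@H:1]2C[C@:3](Cl)([CH:4]=[CH:8]2)[CH2:9]1`. In all four, C4-C8 rises to a double bond, while C3-C4, C8-C1 and C7-C9 each drop to a single bond. Each pairing goes by two names, endo and exo, which gives four paths. The endo ortho path leads to `O=C[C@@]1(Br)C[C@H]2C=C[C@]1(Cl)C2`, the exo meta path to `O=C[C@]1(Br)C[C@@]2(Cl)C=C[C@@H]1C2`, the exo ortho path to `O=C[C@]1(Br)C[C@H]2C=C[C@]1(Cl)C2` and the endo meta path to `O=C[C@]1(Br)C[C@]2(Cl)C=C[C@H]1C2`. At each transition state the reacting atoms form a ring of six atoms, with the formyl group s-cis to the double bond C7-C9.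

How far has each new bond come at its transition state, and what barrier does each path show? The bond orders are of Wiberg's kind, in the IAO basis, at B3LYP-D3(BJ)/def2-SVP.

Take the endo ortho path. Here C3-C7 stands at 12% of its change in bond order at the transition state of the endo ortho path, and C1-C9 stands at 49% of its change in bond order. Energies are given in electronic energy at ωB97M-V/def2-TZVP//B3LYP-D3(BJ)/def2-SVP in the gas phase, unless something else is named, and a barrier is counted from the separated molecules. For this pairing the calculation has a barrier of 10.7 kcal/mol in electronic energy above the separated molecules at ωB97M-V/def2-TZVP//B3LYP-D3(BJ)/def2-SVP in the gas phase on the endo ortho path.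

Turning to the exo meta path, C3-C9 stands at 49% of its change in bond order at the transition state of the exo meta path, and C1-C7 stands at 20% of its change in bond order. Next comes a barrier of 11.7 kcal/mol in electronic energy above the separated molecules at ωB97M-V/def2-TZVP//B3LYP-D3(BJ)/def2-SVP in the gas phase on the exo meta path.

The exo ortho path forms the same two bonds as the endo ortho path, under the other name. At its transition state C3-C7 stands at 14% of its change in bond order at the transition state of the exo ortho path, and C1-C9 stands at 50% of its change in bond order. This path shows a barrier of 11.3 kcal/mol in electronic energy above the separated molecules at ωB97M-V/def2-TZVP//B3LYP-D3(BJ)/def2-SVP in the gas phase on the exo ortho path.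

The endo meta path remains. In its optimised transition state C3-C9 stands at 49% of its change in bond order at the transition state of the endo meta path, and C1-C7 stands at 21% of its change in bond order. The computed result is a barrier of 12.1 kcal/mol in electronic energy above the separated molecules at ωB97M-V/def2-TZVP//B3LYP-D3(BJ)/def2-SVP in the gas phase on the endo meta path.

Now the verdict, beginning with the two ortho paths. The barrier in electronic energy above the separated molecules at ωB97M-V/def2-TZVP//B3LYP-D3(BJ)/def2-SVP in the gas phase of the endo ortho path and that of the exo ortho path lie 0.6 kcal/mol apart, which counts as about the same. Can a winner be named between them? The endo ortho path and the exo ortho path lie too close to name a winner.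

Across the four paths the calculation finds a range of 1.4 kcal/mol between the lowest and the highest value of the barrier in electronic energy above the separated molecules at ωB97M-V/def2-TZVP//B3LYP-D3(BJ)/def2-SVP in the gas phase in the series. Between the endo ortho and endo meta paths, the barrier in electronic energy above the separated molecules at ωB97M-V/def2-TZVP//B3LYP-D3(BJ)/def2-SVP in the gas phase on the endo ortho path, 10.7 kcal/mol, is lower than that on the endo meta path, 12.1 kcal/mol. Between the endo ortho and exo meta paths, the barrier in electronic energy above the separated molecules at ωB97M-V/def2-TZVP//B3LYP-D3(BJ)/def2-SVP in the gas phase on the endo ortho path, 10.7 kcal/mol, and that on the exo meta path, 11.7 kcal/mol, are about the same. Between the exo ortho and endo meta paths, the barrier in electronic energy above the separated molecules at ωB97M-V/def2-TZVP//B3LYP-D3(BJ)/def2-SVP in the gas phase on the exo ortho path, 11.3 kcal/mol, and that on the endo meta path, 12.1 kcal/mol, are about the same.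

What sets the transition states apart? Do they stand early or late on the way to the products? The transition state is early in all four paths. For the two forming bonds as a pair, on average the two forming bonds stand at 31% of their change in bond order at the transition state of the endo ortho path, and on average the two forming bonds stand at 35% of their change in bond order at the transition state of the exo meta path. Likewise on average the two forming bonds stand at 32% of their change in bond order at the transition state of the exo ortho path, and on average the two forming bonds stand at 35% of their change in bond order at the transition state of the endo meta path.

In each path one new bond ends on C9 and the other on C7. Which of the two has come further? On the ortho pairing, at the transition state of the endo ortho path, C1-C9 is further along than C3-C7, and C1-C9 is further along than C3-C7 at the transition state of the exo ortho path. On the meta pairing, C3-C9 is further along than C1-C7 at the transition state of the exo meta path, and C3-C9 is further along than C1-C7 at the transition state of the endo meta path.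

How synchronous is the making of the two bonds on each path? In rising order of the synchronicity at the transition state: the endo ortho path, 0.40, and the exo ortho path, 0.44, about the same; the exo meta path, 0.59, and the endo meta path, 0.60, about the same.

What remains is the energy of each product side. The endo ortho path comes to a reaction energy of -30.9 kcal/mol in electronic energy between the separate, relaxed molecules of the two sides at ωB97M-V/def2-TZVP//B3LYP-D3(BJ)/def2-SVP in the gas phase on the endo ortho path. The exo meta path comes to a reaction energy of -32.7 kcal/mol in electronic energy between the separate, relaxed molecules of the two sides at ωB97M-V/def2-TZVP//B3LYP-D3(BJ)/def2-SVP in the gas phase on the exo meta path. The exo ortho path comes to a reaction energy of -31.8 kcal/mol in electronic energy between the separate, relaxed molecules of the two sides at ωB97M-V/def2-TZVP//B3LYP-D3(BJ)/def2-SVP in the gas phase on the exo ortho path. The endo meta path comes to a reaction energy of -32.6 kcal/mol in electronic energy between the separate, relaxed molecules of the two sides at ωB97M-V/def2-TZVP//B3LYP-D3(BJ)/def2-SVP in the gas phase on the endo meta path.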